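The reaction is `O=[C:7]=[CH:1]Br.C[CH:3]=[O:9]>>C[C@@H:3]1[C@@H:1](Br)[C:7](=O)[O:9]1`. C7 carries a doubly bonded oxygen and is doubly bonded to C1, which bears a bromine and a hydrogen. In the other partner, C3 carries a methyl group and a hydrogen and is doubly bonded to O9. New bonds C1-C3 and C7-O9 form, while C1-C7 and C3-O9 each drop to a single bond. The product `C[C@H]1OC(=O)[C@@H]1Br` holds a four-membered ring.

From the structures one would expect O9 to approach C7 first. The forecaster expected C7 to be strongly electrophilic because it sat between a carbonyl oxygen and the bromine-bearing carbon. The bromine on C1 was expected to raise that electrophilicity further. The forecaster pictured a concerted saddle point with C7-O9 forming ahead of C1-C3 and with zwitterionic character. The forecaster judged that this character would push the barrier up, while the bromine would pull it down somewhat. Turning the ketene into an ester-type carbonyl should release energy. The forecaster reasoned that the ketene pi bond was weak and that the ring oxygen would stabilise the new carbonyl. Closing the four-membered ring should take back a large part of that gain. The aldehyde pi bond was thought to be moderately strong. The forecaster expected a clearly exothermic step on balance.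

For the numbers, energies are given in electronic energy at ωB97M-V/def2-TZVP//B3LYP-D3(BJ)/def2-SVP in the gas phase, unless something else is named, and a barrier is counted from the separated molecules. The calculation finds a barrier of 18.3 kcal/mol in electronic energy above the separated molecules at ωB97M-V/def2-TZVP//B3LYP-D3(BJ)/def2-SVP in the gas phase. The blind forecast of 30.0 kcal/mol for the barrier in electronic energy above the separated molecules at ωB97M-V/def2-TZVP//B3LYP-D3(BJ)/def2-SVP in the gas phase lies 11.7 kcal/mol over the calculated value.

Zero-point vibration brings a barrier of 20.1 kcal/mol in electronic energy with zero-point energy above the separated molecules at ωB97M-V/def2-TZVP//B3LYP-D3(BJ)/def2-SVP in the gas phase. Enthalpy comes next, with a barrier of 19.3 kcal/mol in enthalpy above the separated molecules at ωB97M-V/def2-TZVP//B3LYP-D3(BJ)/def2-SVP in the gas phase. The harmonic free energy stands at a barrier of 32.1 kcal/mol in free energy (harmonic, 1 atm) above the separated molecules at ωB97M-V/def2-TZVP//B3LYP-D3(BJ)/def2-SVP in the gas phase. Treating the low modes after Grimme brings a barrier of 32.4 kcal/mol in free energy (low modes after Grimme, 1 atm) above the separated molecules at ωB97M-V/def2-TZVP//B3LYP-D3(BJ)/def2-SVP in the gas phase. The standard state behind a free energy for dissolved species is a fixed concentration of unit molarity, in place of a fixed pressure. With that standard state the calculation has a barrier of 30.2 kcal/mol in free energy (harmonic, 1 M) above the separated molecules at ωB97M-V/def2-TZVP//B3LYP-D3(BJ)/def2-SVP in the gas phase. The low-mode treatment on the same footing yields a barrier of 30.5 kcal/mol in free energy (low modes after Grimme, 1 M) above the separated molecules at ωB97M-V/def2-TZVP//B3LYP-D3(BJ)/def2-SVP in the gas phase.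

For the overall step, the computed result is a -36.6 kcal/mol reaction energy in electronic energy between the separate, relaxed molecules of the two sides at ωB97M-V/def2-TZVP//B3LYP-D3(BJ)/def2-SVP in the gas phase. The blind forecast of -24.0 kcal/mol for the reaction energy in electronic energy between the separate, relaxed molecules of the two sides at ωB97M-V/def2-TZVP//B3LYP-D3(BJ)/def2-SVP in the gas phase lies 12.6 kcal/mol over the calculated value.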